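`Clc1ccc([C:10]2=[CH:1][C:9](=[O:2])[C:6](=[O:5])[O:8]2)cc1`

Left-hand structure: a para-chlorophenyl group sits on C10 and a single hydrogen on C1, so C10 and C1 are the two ends of the one ring double bond. Next door, C9 carries the ketone oxygen O2 and C6 carries the carbonyl oxygen O5, and these two carbonyl carbons are bonded directly to each other. The ring oxygen O8 links C6 back to C10, so C6 is also the carbonyl carbon of a cyclic ester. The ring has five atoms: C10, C1, C9, C6 and O8. The whole step as drawn is `Clc1ccc([C:10]2=[CH:1][C:9](=[O:2])[C:6](=[O:5])[O:8]2)cc1>>Clc1ccc([C:10]([CH:1]=[C:9]=[O:2])=[O:8])cc1.[C-:6]#[O+:5]`. As drawn, from left to right, this step is a loss of carbon monoxide from a furan-2,3-dione to an alpha-oxoketene.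

Note to self on the species: one neutral molecule on the left, two on the right. One product is an open-chain ketene that carries the aryl ketone; the other is free carbon monoxide, drawn with formal charges on C6 and O5. Two bonds break, O8-C6 and C6-C9. Both end at C6, so the ring opens and C6 departs with O5 as its one remaining partner. C6-O5, drawn double in the reactant, is a triple bond in carbon monoxide. On the organic fragment, O8-C10 rises to a double bond, and C10 is now a ketone carbon bearing the aryl group. C1-C10 drops to a single bond. C9-C1 rises to a double bond, and C9, now free of C6, bears two double bonds, one to C1 and one to O2: that is the new ketene unit. No bond forms between atoms that were apart in the reactant. The chlorine and the aryl ring carry through as drawn.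

Both barriers count from the reactant at its lowest located minimum, at B3LYP-D3(BJ)/def2-SVP in the gas phase, with geometries and harmonic frequencies of that level; in this class one molecule passes through the saddle point. Vibrations keep half a quantum each even at absolute zero: the zero-point energy; its change on the way to the saddle point goes into the barrier. A correction of -2.7 kcal/mol leads from 28.2 kcal/mol in electronic energy to 25.5 kcal/mol with zero-point energy. Four in five of 313 counted reactions of the class show a correction from -3.0 kcal/mol to -2.5 kcal/mol, median -2.8 kcal/mol. What to try on a further reaction of the class: take off 2.8 kcal/mol, allow a margin of 0.3 kcal/mol; at least four cases in five stayed inside that. 28.2 kcal/mol less 2.8 kcal/mol leaves 25.4 kcal/mol; computed: 25.5 kcal/mol; the gap, 0.1 kcal/mol, lies inside the margin.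

How often such an estimate holds was counted on some computed cases of the class; for further cases it may hold less often.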